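What sits on the reacting atoms in `c1cc(c(cc1)[C@H]1C[C@H](C)OC([C:5]1=[CH2:4])=O)OC.C[CH:1]C>>[C:5]1([C@@H](c2c(OC)cccc2)C[C@H](C)OC1=O)[CH2:4][CH:1](C)C`? C4 is a methylene carbon with two hydrogens. C5 is a ring carbon, bonded to the carbonyl carbon of the lactone and to the ring carbon that bears the methoxyphenyl group. C1 is the central carbon of the isopropyl radical and carries two methyl groups. What has to change? One bond forms, C4-C1, and C4-C5 turns into a single bond.

The drawing shows an addition of a carbon radical to the unsubstituted end of an alkene that bears a carbonyl group.

What should be expected from these structures alone? The forecaster reasoned that the new radical at C5 would be stabilised by the ester group, so the step should be clearly exothermic. It reasoned that such a step would have an early transition state with a long forming bond. The forecaster thought that an electron-rich radical and a low-lying acceptor orbital on the alkene should ease the attack. Attack at C4 should also be easy because that carbon carries only hydrogens. The forecaster judged that the barrier would be an electronic rise plus an entropic penalty for lost low-frequency motion.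

How long is the forming bond? The transition state shows C4-C1 at 2.37 Å in the transition structure. The forecast of 2.35 Å for C4-C1 turned out 0.02 Å too short. What of C4-C5? The computed structures have C4-C5 measuring 1.33 Å in the path's first minimum and a C4-C5 distance of 1.35 Å at the saddle. And in the product? The computed structure shows a C4-C1 distance of 1.55 Å at the end of the path and a C4-C5 distance of 1.49 Å at the path's product end.

What does the climb cost? Energies enter here, and counting starts at the complex of both partners, in gas-phase free energy (298 K, 1 atm, low modes treated after Grimme). Both energies and geometries were computed with OrbMol v2, a neural network potential. The computation returns a 4.6 kcal/mol barrier for this addition. The blind forecast of 7.0 kcal/mol for the barrier came out 2.4 kcal/mol too high. Where does the step stop? The two sides differ by a reaction energy that comes to -25.2 kcal/mol from start to end of the path. The start is one located arrangement of the partners, in one conformer, which need not be the lowest. The potential approximates ωB97M-V in def2-TZVPD.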